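What happens to the bonds of this beta-lactone when it comes apart, and how high is the barrier?

Take the structures as drawn: `O=[C:1]1[CH2:9][C@@:3](c2ccccn2)(C(F)(F)F)[O:4]1>>O=[C:1]=[CH2:9].FC(F)(F)[C:3](c1ccccn1)=[O:4]`. The lactone is a four-membered ring. Going round it, the carbonyl carbon C1 is joined to the methylene carbon C9, C9 to the quaternary carbon C3, C3 to the ring oxygen O4, and O4 back to C1. Outside the ring, C1 bears the carbonyl oxygen and C9 bears two hydrogens. C3 carries two groups: a trifluoromethyl group, with its three fluorines, and a pyridine ring joined through the carbon next to its nitrogen, which places that nitrogen two bonds from C3. As drawn, C3 is the one stereocentre of the molecule.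

As drawn, from left to right, this step is a [2+2] cycloreversion of a beta-lactone to a ketene and a carbonyl compound.

Two ring bonds break, and they lie opposite each other in the ring: C9-C3 and O4-C1. Each of the other two ring bonds remains and changes its order: C9-C1 rises to a double bond, and C3-O4 rises to a double bond. One product is the ketene `[CH2:9]=[C:1]=O`, in which C1 now bears a double bond to C9 beside its double bond to the carbonyl oxygen. The other product is the ketone `[O:4]=[C:3](c1ccccn1)C(F)(F)F`, in which C3 bears a new double bond to O4 and keeps the trifluoromethyl group and the pyridine ring, and it is now a planar carbonyl carbon.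

Electronic energies in the gas phase, barriers from the reactant at its lowest located minimum; both levels on geometries from B3LYP-D3(BJ)/def2-SVP. From B3LYP/def2-SVP to B3LYP-D3(BJ)/def2-SVP this step's barrier goes from 55.7 kcal/mol to 54.8 kcal/mol: by -0.9 kcal/mol. Eight of ten of the 161 steps of its class computed alike show a move between -1.1 kcal/mol and 0.0 kcal/mol, with a median of -0.6 kcal/mol: this step lies inside that span. For a next step of this class computed alike: add the class's median to the barrier at B3LYP/def2-SVP and allow for 0.6 kcal/mol: so near the sum came to the barrier at B3LYP-D3(BJ)/def2-SVP in eight of ten or more of these steps. Tried on this step: 55.1 kcal/mol expected, 54.8 kcal/mol found at B3LYP-D3(BJ)/def2-SVP: off by 0.3 kcal/mol, inside the allowance.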